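On the reacting atoms of `C[C@@H:2]1[O:7][CH:9]=[C:4]1c1cccnc1>>C/[CH:2]=[C:4](\c1cccnc1)[CH:9]=[O:7]`, the drawing puts a methyl group and one hydrogen on C2, a pyridine ring on C4, joined at the position meta to the ring nitrogen, and one hydrogen on C9. As drawn, from left to right, this step is a four-electron ring opening of a 2H-oxete. The reactant holds a four-membered ring with one oxygen and one carbon-carbon double bond. O7 bridges C2 and C9, C9 is double-bonded to C4, and a single bond joins C4 to C2. C2 is the stereocentre of the reactant. The product is an open-chain unsaturated aldehyde. On the product side, O7-C2 is gone, and no link appears between atoms that were apart in the reactant. O7-C9 rises to a double bond, and C9 is now the aldehyde carbon. C9-C4 drops to a single bond, with the aldehyde group now a substituent on C4. C4-C2 rises to a double bond, and C2 is a stereocentre no more. As drawn, the methyl group on C2 and the pyridine ring on C4 stand on the same side of that double bond, with the aldehyde group opposite the methyl group. Each reaction energy is taken between the reactant and the product, each at its lowest located minimum; the two levels differ in how the energy is computed, not in the structures: the geometries are those of B3LYP-D3(BJ)/def2-SVP; the energies are electronic, in the gas phase. For this step the calculation gives a reaction energy of -24.5 kcal/mol at B3LYP-D3(BJ)/def2-SVP and of -22.7 kcal/mol at ωB97M-V/def2-TZVP: a shift of +1.8 kcal/mol. Within the class, over 319 counted steps, shifts run from +2.6 kcal/mol to +5.8 kcal/mol in eight cases of ten, with a median of +4.3 kcal/mol; this step is among those counted and lies under that span. As to a further step of the class, the reaction energy at ωB97M-V/def2-TZVP is estimated as the one at B3LYP-D3(BJ)/def2-SVP plus 4.3 kcal/mol, give or take 1.7 kcal/mol (how far that span reaches from its median); the margin tells how well the one level can stand in for the other in this class, not how accurate either is. On this step: -24.5 kcal/mol plus 4.3 kcal/mol gives -20.2 kcal/mol; the value computed at ωB97M-V/def2-TZVP is -22.7 kcal/mol; the difference, 2.5 kcal/mol, is outside the margin.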